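`C(N(c1cc(c(-c2c(n(C)c3nc(N4CCN(CC4)C)ncc3c2)=O)c(Cl)[c:4]1)Cl)C(=O)C(C)(C)C)[CH:7]=[CH2:6]`

How high a barrier stands between the radical carbon C4 and C6, the terminal alkene carbon of its own allyl group? Let us put the reaction on the board: `C(N(c1cc(c(-c2c(n(C)c3nc(N4CCN(CC4)C)ncc3c2)=O)c(Cl)[c:4]1)Cl)C(=O)C(C)(C)C)[CH:7]=[CH2:6]>>CC(C(=O)N1C[CH:7][CH2:6][c:4]2c1cc(Cl)c(-c1c(=O)n(c3nc(N4CCN(CC4)C)ncc3c1)C)c2Cl)(C)C`.

In kind, the step is an attack of an aryl radical on an allyl group that closes a six-membered ring.

We read the left side with care. C4 is the ring carbon drawn with the unpaired electron. One neighbour of C4 bears the amide nitrogen, and the other bears a chlorine. That nitrogen carries the allyl chain and also a carbonyl group capped by a tert-butyl group. Across the ring, the carbon that holds the fused bicyclic heterocycle has chlorines on both sides. C7 is the inner alkene carbon, bonded to the methylene on nitrogen. On the right side, C6 is bonded to C4, and the unpaired electron is drawn on C7. One bond forms, C6-C4, and C6-C7 turns into a single bond.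

Now we ask about the transition state. How wide is the gap between C6 and C4 there, and how far has C6-C7 stretched? We find C6-C4 at 2.35 Å at the saddle, alongside C6-C7 measuring 1.34 Å at the saddle. Beside that we set C6-C7 measuring 1.32 Å in the path's first minimum. With the ring closed, we have C6-C4 at 1.51 Å at the end of the path and C6-C7 measuring 1.49 Å at the path's end.

What does all this cost? For the energies, the measure is gas-phase free energy (low modes treated after Grimme, 298 K, 1 atm), from the starting minimum. Behind the energies and structures stands OrbMol v2 (a neural network potential). The step faces a 3.4 kcal/mol barrier. And what lies beyond the barrier? The ring closure carries a reaction energy of -39.7 kcal/mol, from start to end of the path. The path was traced from one initial conformer. The potential was trained to match ωB97M-V/def2-TZVPD.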